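Begin with what sits on the reacting atoms in the step as drawn: `COC(=O)[N:4]=[N+:5]=[N-:7].COB(OC)[CH:8]=[CH2:9]>>COB(OC)[C@@H:8]1[N:7]=[N:5][N:4](C(=O)OC)[CH2:9]1`. N4 carries the ester group, N7 is the bare end of the azide, and N5 stands between them. C8 carries the boron with its two methoxy groups, and C9 is the methylene end. The step drawn here, read from left to right, is a 1,3-dipolar cycloaddition of an azide to an alkene. Which bonds must form? N4-C9 and N7-C8 are the new bonds. The product holds a ring of five atoms.

How high a climb should you picture from these structures? The forecaster reasoned that the ester group on N4 would lower the frontier orbitals of the azide. The forecaster judged that the two alkoxy oxygens would partly quench the empty orbital on boron. It expected only mild activation of the alkene. And the energy of the whole step? The forecaster reasoned that two pi bonds would be traded for two new carbon-nitrogen sigma bonds. It expected a release of energy from that trade.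

Now to the calculation. The level is ωB97M-V/def2-TZVP//B3LYP-D3(BJ)/def2-SVP in the gas phase, the energies are given in electronic energy and a barrier is counted from the separated molecules, unless something else is named. The saddle point stands at a 16.2 kcal/mol barrier above the separated molecules, in electronic energy at ωB97M-V/def2-TZVP//B3LYP-D3(BJ)/def2-SVP in the gas phase. For the climb itself, the blind forecast of 22.0 kcal/mol for the barrier in electronic energy above the separated molecules at ωB97M-V/def2-TZVP//B3LYP-D3(BJ)/def2-SVP in the gas phase turned out 5.8 kcal/mol too high.

Keep that same saddle point and go through the kinds of energy. Next comes zero-point energy, and you read a 17.2 kcal/mol barrier above the separated molecules, in electronic energy with zero-point energy at ωB97M-V/def2-TZVP//B3LYP-D3(BJ)/def2-SVP in the gas phase. The enthalpy of activation is the heat that must be taken up at constant pressure to carry the reactants to the saddle point. On that footing you find a 16.8 kcal/mol barrier above the separated molecules, in enthalpy at ωB97M-V/def2-TZVP//B3LYP-D3(BJ)/def2-SVP in the gas phase. Turn to free energy and the climb comes out as a 29.5 kcal/mol barrier above the separated molecules, in free energy (harmonic, 1 atm) at ωB97M-V/def2-TZVP//B3LYP-D3(BJ)/def2-SVP in the gas phase. With the low modes treated after Grimme, you have a 30.8 kcal/mol barrier above the separated molecules, in free energy (low modes after Grimme, 1 atm) at ωB97M-V/def2-TZVP//B3LYP-D3(BJ)/def2-SVP in the gas phase. And the standard state? The harmonic treatment then gives a 27.6 kcal/mol barrier above the separated molecules, in free energy (harmonic, 1 M) at ωB97M-V/def2-TZVP//B3LYP-D3(BJ)/def2-SVP in the gas phase. The Grimme treatment gives a 28.9 kcal/mol barrier above the separated molecules, in free energy (low modes after Grimme, 1 M) at ωB97M-V/def2-TZVP//B3LYP-D3(BJ)/def2-SVP in the gas phase.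

Now hold the geometries fixed and vary the level. On the geometries optimised at B3LYP-D3(BJ)/def2-SVP, the saddle point's and those of the minima on both sides, the barrier in electronic energy above the separated molecules in the gas phase comes to 8.9 kcal/mol at B3LYP-D3(BJ)/def2-SVP, 7.9 kcal/mol at B3LYP-D3(BJ)/6-31G(d), 18.6 kcal/mol at M06-2X/def2-TZVP, 13.5 kcal/mol at ωB97X-D/def2-SVP and 16.2 kcal/mol at ωB97M-V/def2-TZVP. How far do two of these sit from the level of the geometries? With B3LYP-D3(BJ)/def2-SVP as the reference, M06-2X/def2-TZVP//B3LYP-D3(BJ)/def2-SVP gives a barrier, counted from the separated molecules, that is 9.7 kcal/mol higher, in electronic energy in the gas phase. Likewise, with B3LYP-D3(BJ)/def2-SVP as the reference, ωB97X-D/def2-SVP//B3LYP-D3(BJ)/def2-SVP gives a barrier, counted from the separated molecules, that is 4.6 kcal/mol higher, in electronic energy in the gas phase.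

Where does the step lead? The step has a -31.1 kcal/mol reaction energy between the separate, relaxed molecules of the two sides, in electronic energy at ωB97M-V/def2-TZVP//B3LYP-D3(BJ)/def2-SVP in the gas phase. The path shows a -24.1 kcal/mol reaction energy between the minima at the two ends of the path, in electronic energy at ωB97M-V/def2-TZVP//B3LYP-D3(BJ)/def2-SVP in the gas phase. The calculation adds a -20.7 kcal/mol reaction energy between the minima at the two ends of the path, in electronic energy at B3LYP-D3(BJ)/def2-SVP in the gas phase. The blind forecast of -26.0 kcal/mol for the reaction energy in electronic energy between the separate, relaxed molecules of the two sides at ωB97M-V/def2-TZVP//B3LYP-D3(BJ)/def2-SVP in the gas phase turned out 5.1 kcal/mol too high.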